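The reactant `C[CH:5]1O[C:3](N)=[CH:9][C:7]1=[O:4]` is a five-membered ring that holds one oxygen atom. C5 carries a methyl group and is bonded to the ring oxygen on one side and to the carbonyl carbon C7 on the other. C3 carries the amino group, is bonded to the same ring oxygen, and is joined to C9 by a double bond. C9 links C3 to C7, and O4 is the carbonyl oxygen on C7. In the product `C[CH:5]1O[C:3]1(N)[CH:9]=[C:7]=[O:4]` the atoms C5, C3 and the ring oxygen make up a three-membered ring, and C3 bears a side chain in which C9, C7 and O4 are joined by two cumulated double bonds. To get from one drawing to the other, C5-C7 breaks and C5-C3 forms. In the drawn structures C3-C9 drops to a single bond and C7-C9 rises to a double bond. The reacting atoms C5, C7, C9 and C3 form a ring of four atoms at the transition state.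

From the structures alone, the forecaster reasoned that a relaxed, conjugated ring would be traded for a small ring and a reactive cumulated chain. The forecaster concluded that the driving force should be poor, so that the transition state should lie late and close to the product in geometry. The forecaster thought that the amino group on C3 and the ring oxygen next to C5 might help somewhat. A demanding barrier was still expected, since C5 would have to be partly bonded to both C7 and C3 across a short chain. The forecaster expected the loosening of C5-C7 to run ahead of the making of C5-C3, since the small ring should close only at the very end. The whole change was expected to pass through one transition state in one stage, with no intermediate.

Two conventions come before the path is followed. For all that concerns energy, the level is B3LYP-D3(BJ)/def2-SVP in the gas phase and the energies are given in electronic energy, unless something else is named; a barrier is counted from the minimum at the reactant end of the path. For the bonds, bond orders are Wiberg bond orders in the IAO basis.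

The place to look near the reactant end is C5 and its two carbon partners: 23% into the stretch of the path in which the bonds change, the electronic energy at B3LYP-D3(BJ)/def2-SVP in the gas phase stands at 55.3 kcal/mol above the minimum at the reactant end of the path; C5-C3 is 2.04 Å long (bond order 0.06), C5-C7 is 1.93 Å long (0.68). What matters next is the top of the path. The climb comes out as a 76.5 kcal/mol barrier in electronic energy above the minimum at the reactant end of the path at B3LYP-D3(BJ)/def2-SVP in the gas phase. A single-point energy on the same geometries gives a 76.4 kcal/mol barrier in electronic energy above the minimum at the reactant end of the path at ωB97M-V/def2-TZVP//B3LYP-D3(BJ)/def2-SVP in the gas phase. On the height, the blind forecast of 50.0 kcal/mol for the barrier in electronic energy above the minimum at the reactant end of the path at B3LYP-D3(BJ)/def2-SVP in the gas phase was 26.5 kcal/mol too low. Where does the top lie within the bond changes? The transition state lies at 60% of the stretch of the path in which the bonds change. The blind forecast that the transition state would be late holds: judged by how far the bond changes have come, the transition state is late.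

Beyond the top, the same two distances from C5 are the ones to watch, now near the product end: 96% into the stretch of the path in which the bonds change, the electronic energy at B3LYP-D3(BJ)/def2-SVP in the gas phase stands at 62.3 kcal/mol above the minimum at the reactant end of the path; C5-C3 is 1.59 Å long (bond order 0.84), C5-C7 is 2.59 Å long (0.02). How do the two bonds at C5 share the path? For the forming bond, C5-C3 reaches half of its change at 61% of the stretch of the path in which the bonds change; for the breaking one, C5-C7 reaches half of its change at 43% of that stretch. Concerning the sequence, the blind forecast that C5-C7 would change before C5-C3 along the path has the numbers leaning its way: they put C5-C7 ahead, though not by enough on every measure for a firm call. As for the overall form of the path, the forecast that the path would run in one stage holds: along the path the bonds change in one stage.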